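`COB(OC)[C:5]1=[CH:4][C@@H:3]2[C:9](C)=[CH:8][C@H:6]1[C:11](=O)[O:10]2>>COB(OC)[c:5]1[cH:6][cH:8][c:9](C)[cH:3][cH:4]1.O=[C:11]=[O:10]`

`C[C:9]1=[CH:8][C@H:6]2[C:11](=O)[O:10][C@@H:3]1[CH:4]=[C:5]2C(F)(F)F>>C[c:9]1[cH:8][cH:6][c:5](C(F)(F)F)[cH:4][cH:3]1.O=[C:11]=[O:10]`

Taken from left to right as drawn, the one reaction is a retro-Diels-Alder loss of carbon dioxide from the bicyclic adduct of a 2-pyrone and an alkyne and so is the other.

The single change between the two structures is the group on C5: a dimethoxyboryl group in the dimethoxyboryl member, a trifluoromethyl group in the trifluoromethyl member. The left-hand side of each reaction is one bicyclic molecule, a six-membered carbon ring linked across by a bridge of a carbonyl carbon and a ring oxygen. The right-hand side holds two molecules: carbon dioxide, and a benzene ring that bears the changed group para to a methyl group. In both members C6-C11 and C3-O10 break; these two bonds tie the bridge to the ring, and no bond between a new pair of atoms appears. C11 and O10 stand in carbon dioxide on the right-hand side, where O10-C11 rises to a double bond. In the ring, C3-C4, C9-C3, C6-C5 and C6-C8, drawn single on the left-hand side, gain double-bond character, and C5-C4 and C8-C9, drawn double there, become bonds of the benzene ring. The changed group is on C5 on each side. C5 carries neither of the broken bonds; it is bonded to C6, the atom that loses C6-C11, and it is itself an end of C6-C5 and C5-C4.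

The same structures, those optimised in the gas phase, are used in both media; the level B3LYP-D3(BJ)/def2-SVP and electronic energy are common to the four reaction energies; two reaction energies within 1.0 kcal/mol of each other are too close to call; otherwise the more negative one is named as the lower; a reaction energy is, for both members, the difference between the separate, relaxed molecules of the two sides, left-hand side subtracted from right-hand side.

The dimethoxyboryl member has a reaction energy of -43.1 kcal/mol in the gas phase, the trifluoromethyl member one of -47.0 kcal/mol; the difference comes to 3.9 kcal/mol, and the lower value belongs to the trifluoromethyl member.

In a conductor-like polarizable continuum model of toluene the dimethoxyboryl member shows a reaction energy of -41.7 kcal/mol, the trifluoromethyl member one of -45.3 kcal/mol, so that the trifluoromethyl member lies 3.6 kcal/mol lower.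

On paper, the trifluoromethyl member's reaction forwards and the dimethoxyboryl member's backwards add up to an exchange, whose energy is the trifluoromethyl member's reaction energy less the dimethoxyboryl member's.

From the gas phase to the conductor-like model of toluene, +1.4 kcal/mol is the shift of the dimethoxyboryl member's reaction energy and +1.7 kcal/mol that of the trifluoromethyl member's; with its sign, the difference is -3.9 kcal/mol before and -3.6 kcal/mol after the change, 0.3 kcal/mol apart.

For 326 pairs from 245 reactions of the class, by size, reaction energies shift by 1.6 kcal/mol in the median and differences change by 0.1 kcal/mol; eight in ten differences change by no more than 0.3 kcal/mol; a lower member is named in the gas phase in 247 pairs; in the conductor-like model of toluene that member stays lower in 239, gives way in none, and the call is too close in 8; that count includes this pair.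

If the pair is a new one of this class, the difference in the gas phase is kept as the estimate in the conductor-like model of toluene, with 0.3 kcal/mol either way covering eight cases out of ten; the lower member stays the lower in 239 of 247 pairs that can be ranked; the 0.1 kcal/mol of a difference compares with 1.6 kcal/mol for a reaction energy on its own: at least double; the 0.3 kcal/mol reflects how the differences scatter, not how accurate the continuum model is.

In this pair the difference changes by 0.3 kcal/mol, within the rule's 0.3 kcal/mol; the trifluoromethyl member stays the lower member, in the gas phase and in the conductor-like model of toluene.

How often such an estimate holds was counted on some computed cases of the class; for further cases it may hold less often.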